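The forecaster could see the two drawn structures, the list of bonds that change, the level of theory and the medium; it saw no energy, no length and no bond order from the calculation. The starting material is the open chain `C/[C:9](N)=[C:5](N)\[CH:4]=[CH:1]/O`, the product the four-membered ring `C[C:9]1(N)[CH:1](O)[CH:4]=[C:5]1N`. The reacting carbons run C9, C5, C4, C1. C9 carries a methyl group and an amino group, C5 a second amino group, and C1 the hydroxyl group. A single new bond, C9-C1, forms between the two ends of the chain, and no bond breaks. C5-C9 drops to a single bond, C5-C4 rises to a double bond, and C1-C4 drops to a single bond. The reacting atoms thus make up a ring of four atoms at the saddle point.

From these structures the forecaster reasoned that closing the chain to a small ring should cost energy. It reasoned that the open form would give up the conjugation linking the two amino groups and the hydroxyl group once C9 and C1 become saturated. The forecaster thought that the two substituted ends would resist being brought into contact. The forecaster concluded that the climb to the saddle point would be governed by this unfavourable energy balance. The forecaster inferred that the transition state would lie late on the path, and it expected the new bond to be already rather short there.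

Geometry is the first thing to ask of the calculation. It places C9-C1 at 2.23 Å at the transition state, against C9-C1 at 1.60 Å at the product end of the path. For what follows, by bond order is meant the Wiberg bond order in the IAO basis, by charge the IAO charge, at B3LYP-D3(BJ)/def2-SVP. The calculation gives a bond order of 0.43 for C9-C1 at the transition state, and C9-C1 has covered 45% of the way to its product bond order. Along the carbon chain it gives a bond order of 1.21 for C5-C9, a bond order of 1.49 for C5-C4 and a bond order of 1.30 for C1-C4. The charges on the two ends are 0.11 e on C9 at the reactant end of the path and 0.06 e on C1. At the saddle point the calculation finds 0.08 e on C9 at the transition state and 0.05 e on C1. As to the course of the closure, the path has a single stage.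

The energies come next, and for them the level is ωB97M-V/def2-TZVP//B3LYP-D3(BJ)/def2-SVP in the gas phase and the energies are given in electronic energy, unless something else is named; a barrier is counted from the minimum at the reactant end of the path. The calculation gives a barrier of 46.5 kcal/mol in electronic energy above the minimum at the reactant end of the path at ωB97M-V/def2-TZVP//B3LYP-D3(BJ)/def2-SVP in the gas phase. Across the whole step it gives a reaction energy of 7.7 kcal/mol in electronic energy between the minima at the two ends of the path at ωB97M-V/def2-TZVP//B3LYP-D3(BJ)/def2-SVP in the gas phase.

There remain the three items to which the forecaster committed itself, taken one at a time. On the height of the climb, the blind forecast of 40.0 kcal/mol for the barrier in electronic energy above the minimum at the reactant end of the path at ωB97M-V/def2-TZVP//B3LYP-D3(BJ)/def2-SVP in the gas phase came out 6.5 kcal/mol too low. On the place of the saddle point along the path, the blind forecast that the transition state would be late does not hold: the saddle point is central. On the distance between the two chain ends, the blind forecast of 2.12 Å for C9-C1 at the transition state came out 0.11 Å too short, which counts as a hit.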